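The alkyne `[CH:6]#[C:8]Cc1ccccc1Cl` is terminal: C6 carries one hydrogen, and C8 carries a methylene group, which is attached to a benzene ring with a chlorine on the adjacent ring carbon. The sulfenic acid `C[S:4][OH:9]` has a methyl group on S4, and S4 is bonded to O9, which carries H9. With labels, the whole step is drawn as `Clc1ccccc1C[C:8]#[CH:6].C[S:4][OH:9]>>C[S@:4](/[CH:6]=[CH:8]/Cc1ccccc1Cl)=[O:9]`. The step drawn here, read from left to right, is a syn addition of a sulfenic acid to an alkyne over five centres, giving the vinyl sulfoxide. Three drawn bonds are involved. The O9-H9 bond breaks, and the former H9 is attached to C8 through the new C8-H9 bond. At the other alkyne carbon, the C6-S4 bond forms. The C8-C6 bond is drawn triple in the alkyne and double in the product. In the product `C[S@@:4](=[O:9])/[CH:6]=[CH:8]/Cc1ccccc1Cl`, C6 bears S4 and its own hydrogen, while C8 bears the former H9 and the methylene group. S4 bears the methyl group and is drawn with a double bond to O9. Across the new carbon-carbon double bond, S4 and the methylene group are drawn trans to each other. In this class two molecules meet at the saddle point; its barriers here are measured from the separated molecules, at B3LYP-D3(BJ)/def2-SVP, on that level's own geometries and harmonic frequencies, each gas ideal at 1 atm, 298.15 K. A free energy of activation holds more than the electronic barrier: the changes in zero-point energy and thermal enthalpy, and the entropy change times minus the temperature. The correction of +11.2 kcal/mol carries this step's electronic barrier, 9.6 kcal/mol, to the barrier in free energy, 20.8 kcal/mol. Taken alone the entropy term amounts to +13.0 kcal/mol; joining two freely moving molecules into one unit at the saddle point trades translation and rotation for vibration. The median of the corrections over 338 counted steps of this class is +10.7 kcal/mol; between +9.4 kcal/mol and +12.2 kcal/mol lie four of five; the step told here lies inside that range. Add 10.7 kcal/mol to a further step's electronic barrier to estimate its barrier in free energy; of the class's counted steps at least four in five lay within the margin, 1.5 kcal/mol. On this step the rule predicts 20.3 kcal/mol, the calculation finds 20.8 kcal/mol, 0.5 kcal/mol away, inside the margin.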